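Start with the groups on the reacting atoms, in the step as drawn: `Fc1cccc([C@H:1]([CH:2]=[CH2:5])[O:6][C:7](C(Cl)(Cl)Cl)=[NH:3])c1>>Fc1cccc(/[CH:1]=[CH:2]\[CH2:5][NH:3][C:7](C(Cl)(Cl)Cl)=[O:6])c1`. As drawn, from left to right, this step is a [3,3]-sigmatropic rearrangement of an allylic imidate to an amide (the Overman type). On the left, C1 is a stereocentre carrying one hydrogen, a fluorophenyl ring, O6 and a vinyl group made up of C2 and C5. The fluorine on that ring stands meta to the ring carbon joined to C1. C5 is the open end of the vinyl group, a methylene end with two hydrogens. O6 links C1 to C7, the imidate carbon, and C7 also bears a trichloromethyl group and a double bond to N3, which has one hydrogen. On the right stands a trichloroacetamide, an isomer of the imidate with the same atoms in a new arrangement. C7 is its carbonyl carbon, with O6 as the carbonyl oxygen. N3 is the amide nitrogen, with one hydrogen, and it is tied to C5, now a methylene group between N3 and C2. C1 and C2 are the two carbons of an alkene, each with one hydrogen. The fluorophenyl ring stands on C1, and the drawing places that ring and C5 cis across the double bond. The stereocentre of the left side is gone on the right. One bond forms and one breaks: N3-C5 is the new bond, and O6-C1 is lost. C7-O6 rises to a double bond, and N3-C7 drops to a single bond. C1-C2 rises to a double bond, and C2-C5 drops to a single bond. The geometries come from B3LYP-D3(BJ)/def2-SVP and stay the same at both levels; a reaction energy is the difference between the reactant and the product, each at its lowest located minimum; the energies are electronic, in the gas phase. This step's reaction energy reads -22.2 kcal/mol at B3LYP-D3(BJ)/def2-SVP and -17.8 kcal/mol at ωB97M-V/def2-TZVP: a shift of +4.4 kcal/mol. In this class, with 279 steps counted, the median shift is +2.6 kcal/mol, with eight of ten between +0.6 kcal/mol and +4.7 kcal/mol; among those counted, this step lies inside that span. For a further step in this class, its reaction energy at B3LYP-D3(BJ)/def2-SVP plus 2.6 kcal/mol stands for the one at ωB97M-V/def2-TZVP, usually to within 2.1 kcal/mol (how far the span above reaches from its median); what the margin covers is the shift's spread among the counted steps, not the error of either level. This step by the rule: -22.2 kcal/mol plus 2.6 kcal/mol comes to -19.6 kcal/mol, where ωB97M-V/def2-TZVP gives -17.8 kcal/mol, 1.8 kcal/mol away, inside the margin.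

How often such an estimate holds was counted on some computed cases of the class; for further cases it may hold less often.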